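The first thing the forecaster thought on seeing this drawing was that one chain held both partners: `CC(=O)/[CH:9]=[CH:5]/[CH:2]=[CH:3]/COC[CH:1]=[CH2:8]>>CC(=O)[C@@H:9]1[CH2:8][C@@H:1]2COC[C@@H:3]2[CH:2]=[CH:5]1`. The step drawn here, read from left to right, is an intramolecular Diels-Alder reaction.

Read the drawing with me. The four carbons C9, C5, C2 and C3 form the diene, and a methyl ketone sits on C9. C1 and C8 form the terminal alkene of an allyl ether. A tether of carbon, oxygen and carbon ties C3 to C1. Two bonds form, C3-C1 and C9-C8. C2-C5 rises to a double bond. C1-C8, C3-C2 and C5-C9 drop to single bonds. You end up with a six-membered ring fused to a five-membered ring that contains the oxygen.

So how high should the barrier be? The forecaster reasoned that the ketone would make the diene electron-poor and that the alkene would be unactivated, so neither partner should lower the barrier strongly. The forecaster thought the short tether would help but would bend the allyl chain. It reasoned that this folding cost should enter the barrier in full, since the count would start from the relaxed reactant.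

And the two new bonds? The forecaster expected them to be unequal. It reasoned that the short tether would pin C3-C1. It reasoned too that C3 should be the more reactive end of the diene because it lies farthest from the ketone. The forecaster expected C3-C1 to be the shorter and more advanced bond. It expected C9-C8 to lag, with the acyl group on C9 and with C8 swinging freely. The forecaster pictured both bonds partway between contact and full length and the pi system only partly reorganised, and it concluded that the transition state would lie centrally.

Now turn to the calculation. From here on, the level is ωB97M-V/def2-TZVP//B3LYP-D3(BJ)/def2-SVP in the gas phase, the energies are given in electronic energy and a barrier is counted from the reactant at its lowest located minimum, unless something else is named. Where does the barrier land? The calculation gives a barrier of 25.5 kcal/mol above the reactant at its lowest located minimum, in electronic energy at ωB97M-V/def2-TZVP//B3LYP-D3(BJ)/def2-SVP in the gas phase. The blind forecast of 28.0 kcal/mol for the barrier in electronic energy above the reactant at its lowest located minimum at ωB97M-V/def2-TZVP//B3LYP-D3(BJ)/def2-SVP in the gas phase turned out 2.5 kcal/mol too high. The path ends with a reaction energy that comes to -36.2 kcal/mol between the reactant and the product, each at its lowest located minimum, in electronic energy at ωB97M-V/def2-TZVP//B3LYP-D3(BJ)/def2-SVP in the gas phase.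

Next, look at the saddle point, which has a single imaginary frequency of 477i cm-1. The optimised structure shows a C3-C1 distance of 2.22 Å at the transition state. The forecast of 2.15 Å for C3-C1 turned out 0.07 Å too short, which counts as a hit. Its partner bond comes out with a C9-C8 distance of 2.26 Å. The forecast of 2.45 Å for C9-C8 turned out 0.19 Å too long. For scale, the new bonds end with a C3-C1 distance of 1.55 Å at the product end of the path and a C9-C8 distance of 1.54 Å.

As for the course of the path, the path runs in one stage, and along the path C3-C1 and C9-C8 change together. One convention comes in here: by bond order is meant the Wiberg bond order in the IAO basis, by charge the IAO charge, at B3LYP-D3(BJ)/def2-SVP.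

How far have the new bonds come at the saddle point? You find a bond order of 0.35 for C3-C1 at the transition state and a bond order of 0.35 for C9-C8. In the old chain the structure has a bond order of 1.42 for C2-C5, a bond order of 1.45 for C3-C2 and a bond order of 1.42 for C5-C9. The alkene stands at a bond order of 1.51 for C1-C8. C3-C1 has covered 35% of the way to its product bond order, and C9-C8 has covered 36% of the way to its product bond order. C9-C8 and C3-C1 are about equally far along at the transition state. On average the two forming bonds stand at 36% of their change in bond order at the transition state.

And the look of the transition state? The blind forecast that the transition state would be central does not hold: the saddle point is early.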